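Question: for the step `C[N:5](C)[CH:9](C)C.N[C:2](N)=[NH:6]>>C[N:5](C)[C:2](N)(N)[NH:6][CH:9](C)C`, which bonds change, what does the transition state look like, and how high is the barrier?

As drawn, N5 carries two methyl groups and is bonded to C9, the central carbon of an isopropyl group. C2 carries two amino groups and a double bond to N6, and N6 bears one hydrogen. Partner A is `[NH:6]=[C:2](N)N`, which bears C2 and N6, and partner B is `C[CH:9](C)[N:5](C)C`, which bears N5 and C9. Two bonds must form, N5-C2 and C9-N6, and one must break, C9-N5, while C2-N6 drops to a single bond. At the transition state the reacting atoms C9, N5, C2 and N6 form a ring of four atoms.

The forecaster reasoned that no proton relay would soften this exchange. It reasoned that breaking the bond at a secondary carbon with a neutral amine as leaving group would add to the barrier. The forecaster argued that lone pairs of the two amino groups pushing density onto C2 would add to it as well. For the geometry, the forecaster judged N5 the best nucleophile and C2 the natural electrophilic site. The forecaster concluded that N5-C2 should be the shorter contact and further along than C9-N6.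

What does the saddle point look like? It carries a single imaginary frequency of 594i cm-1, and the path runs in one stage. Its contacts measure N5-C2 at 1.75 Å and C9-N6 at 2.25 Å and C9-N5 at 2.14 Å at the transition state. For scale, the path starts from C9-N5 at 1.48 Å at the reactant end of the path and arrives at N5-C2 at 1.48 Å at the product end of the path and C9-N6 at 1.46 Å. The blind forecast of 1.95 Å for N5-C2 at the transition state is 0.20 Å longer than the calculated value. Turning to the contact at N6, the forecast of 2.05 Å for C9-N6 is 0.20 Å shorter than the calculated value.

How far has each bond come? The charges are IAO charges and the bond orders are of Wiberg's kind, in the IAO basis, at B3LYP-D3(BJ)/def2-SVP. The saddle point has an N5-C2 bond order of 0.60 at the transition state, a C9-N6 bond order of 0.37 and a C9-N5 bond order of 0.42. The bond drawn double in partner A shows a C2-N6 bond order of 1.21. In terms of progress, N5-C2 stands at 64% of its change in bond order, and C9-N6 stands at 37% of its change in bond order. For the breaking bond, C9-N5 stands at 57% of its change in bond order. The blind forecast that N5-C2 would be further along than C9-N6 at the transition state holds: at the transition state, C9-N6 is less advanced than N5-C2. The step has a synchronicity of 0.85 at the transition state, and this is a central transition state.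

Which partner gives electrons? Partner B has given up 0.14 e of charge at the transition state, and partner A has taken up 0.14 e of charge at the transition state.

How high is the barrier? The level is ωB97M-V/def2-TZVP//B3LYP-D3(BJ)/def2-SVP in the gas phase and the energies are given in electronic energy, unless something else is named; a barrier is counted from the separated molecules. The calculation arrives at a 92.4 kcal/mol barrier in electronic energy above the separated molecules at ωB97M-V/def2-TZVP//B3LYP-D3(BJ)/def2-SVP in the gas phase. The blind forecast of 58.0 kcal/mol for the barrier in electronic energy above the separated molecules at ωB97M-V/def2-TZVP//B3LYP-D3(BJ)/def2-SVP in the gas phase lies 34.4 kcal/mol under the calculated value.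

What does it cost to bend each partner into shape? The 28.5 kcal/mol of electronic energy to distort partner A, the 64.7 kcal/mol of electronic energy to distort partner B and the electronic interaction energy of -8.1 kcal/mol between them add up to the barrier of 85.1 kcal/mol in electronic energy above the separated molecules at B3LYP-D3(BJ)/def2-SVP in the gas phase.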